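`COc1cccc(/[C:8]([CH3:1])=[CH:4]/[CH:6]=[O:9])c1`

In the reactant, the alkene carbon C8 carries a methyl group, whose carbon is C1, and an aryl ring with a methoxy group meta to the point of attachment, while its partner C4 carries one hydrogen and the aldehyde carbon C6, which has one hydrogen of its own and the carbonyl oxygen O9: `COc1cccc(/[C:8]([CH3:1])=[CH:4]/[CH:6]=[O:9])c1>>COc1cccc([C:8](=[CH2:1])/[CH:4]=[CH:6]\[OH:9])c1`. As drawn, from left to right, this step is a [1,5] sigmatropic shift of hydrogen from a methyl group, cis to the carbonyl group, to the oxygen of an enone or enal, giving a dienol. The reactant is an enal whose reacting atoms run from C1 through C8, C4 and C6 to O9, and reactant and product are isomers. H1, one of the three hydrogens of the methyl group, passes from C1 to O9: the H1-C1 bond breaks and the H1-O9 bond forms. Along the chain, C1-C8 rises to a double bond, C8-C4 drops to a single bond, C4-C6 rises to a double bond and C6-O9 drops to a single bond. In the product, C1 is a methylene end with two hydrogens on C8, and O9 is the oxygen of a hydroxyl group on C6. C8 and O9 stand cis across the C4-C6 double bond as drawn. One level serves throughout, B3LYP-D3(BJ)/def2-SVP, and the energies are electronic; the geometries are those optimised in the gas phase, and a solvent model enters by single-point energies on them; the zero of every barrier is the reactant at its lowest located minimum. For this step the calculation gives a barrier of 26.5 kcal/mol in the gas phase and of 27.6 kcal/mol in a conductor-like polarizable continuum model of acetonitrile, and the shift is +1.1 kcal/mol. Looking at all 169 counted steps of this class, this change of medium moves the barrier by +1.1 kcal/mol in the median; +0.7 kcal/mol to +1.5 kcal/mol covers eight of ten steps; this step belongs to those counted and lies within that span. Turning to a further step of this class, to get the barrier in the conductor-like model of acetonitrile, add 1.1 kcal/mol to the one in the gas phase, plus or minus 0.4 kcal/mol, the farthest that the span runs from its median; the margin is on the shift alone, not on how true the continuum model is. Put to this step, the rule gives 26.5 kcal/mol plus 1.1 kcal/mol, or 27.6 kcal/mol: to the tenth the barrier computed in the conductor-like model of acetonitrile; without the 1.1 kcal/mol of the rule the gap is 1.1 kcal/mol.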